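`C[C:5](O)=[O:4].N[N:2]=[CH2:8]`

Which bonds have to be made and broken among C5, O4, N2 and C8 in `C[C:5](O)=[O:4].N[N:2]=[CH2:8]>>C[C:5]1(O)[O:4][CH2:8][N:2]1N`? A class here gathers steps in which the same bonds change; in this step a carbon-nitrogen bond forms, a carbon-oxygen bond forms, a carbon-nitrogen double bond becomes a single bond and a carbon-oxygen double bond becomes a single bond; its fellow members are steps that start from two molecules, from a public data set, recomputed here. The class takes in which changing bonds share an atom and leaves out all else in a structure; in size the members go up to 9 non-hydrogen atoms.

What are the two molecules? The first, `C[C:5](=[O:4])O`, is acetic acid: C5 carries a methyl group and a hydroxyl group and is double-bonded to O4, which bears nothing else. The second, `[CH2:8]=[N:2]N`, is the hydrazone of formaldehyde: C8 is a methylene end, double-bonded to N2, and N2 carries an amino group.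

Which atom is joined to which? C5-N2 forms, linking the carbonyl carbon to the nitrogen of the double bond. O4-C8 forms, linking the carbonyl oxygen to the methylene end. Of each double bond, one bond is given up: C5-O4 drops to a single bond, and C8-N2 drops to a single bond.

What is new in the product, `C[C:5]1(O)[O:4][CH2:8][N:2]1N`? It holds a four-membered ring of two carbons, one oxygen and one nitrogen. C5 now bears four single bonds, to the methyl group, the hydroxyl group, O4 and N2, and N2 bears the amino group beside its two ring bonds.

In this class two molecules meet at the saddle point; its barriers here are measured from the separated molecules, at B3LYP-D3(BJ)/def2-SVP, gas phase, on that level's own geometries and harmonic frequencies. To the electronic barrier is added the change in zero-point energy, the energy that a molecule's vibrations keep even at absolute zero. This step's barrier is 49.7 kcal/mol in electronic energy and 51.5 kcal/mol with zero-point energy: a correction of +1.8 kcal/mol.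

Among 46 steps of this class the correction runs from +0.9 kcal/mol to +2.3 kcal/mol in four cases of five, with +1.6 kcal/mol as its median; the step told here lies inside that range. For a further step of the class: its electronic barrier plus 1.6 kcal/mol, margin 0.7 kcal/mol: enough in at least four of five counted steps. Applied here the rule yields 51.3 kcal/mol, the calculation 51.5 kcal/mol; that leaves 0.2 kcal/mol, which is inside the margin.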